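What sits on and next to the reacting atoms in `CS[C:5]([CH2:9][CH2:3][CH:7]=[CH2:6])=[CH2:4]>>CS[C:5](=[CH2:9])[CH2:4][CH2:6][CH:7]=[CH2:3]`? C5 carries a methylthio group, bound through its sulfur atom, and of the six reacting atoms it is the one with a substituent beyond the chain. C4 and C6 are methylene ends, C9 and C3 are methylene groups inside the chain, and C7 carries one hydrogen. As drawn, from left to right, this step is a Cope rearrangement.

What does the reactant look like as a whole? It is an open chain of six carbon atoms, in the order C4, C5, C9, C3, C7, C6. The double bonds C5-C4 and C6-C7 stand at its two ends, and the single bond C3-C9 stands at its centre. The methyl group on sulfur lies outside the chain, and neither side of the reaction contains a ring.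

Which bonds change? C6-C4 forms and joins the two methylene ends. C3-C9 breaks at the centre of the chain. C7-C3 rises to a double bond, and so does C9-C5. C6-C7 drops to a single bond, and so does C5-C4.

What does the product hold that is new? The methylthio group stays on C5, whose double-bond partner is now the methylene end C9, and C3 is the new methylene end on C7. Without the labels, reactant and product are the same molecule.

What do the reacting atoms form at the saddle point? There they make a ring of six atoms, and the calculation gives it the shape of a boat.

Both barriers are electronic energies in the gas phase, counted from the reactant at its lowest located minimum, on geometries from B3LYP-D3(BJ)/def2-SVP. This step's barrier reads 42.1 kcal/mol at B3LYP/def2-SVP and 38.5 kcal/mol at B3LYP-D3(BJ)/def2-SVP, a move by -3.6 kcal/mol. Among the 506 steps of its class computed alike the median move is -2.6 kcal/mol; between -5.0 kcal/mol and -1.6 kcal/mol lie eight of ten: this step lies inside that span. The barrier at B3LYP/def2-SVP with the class's median added came within 2.4 kcal/mol of the barrier at B3LYP-D3(BJ)/def2-SVP in eight of ten or more of these steps: allow for as much on a next step of the class. This step's own sum, 39.5 kcal/mol, misses its barrier at B3LYP-D3(BJ)/def2-SVP by 1.0 kcal/mol: within the allowance.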